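`[H]/N=[CH:7]\[C:3](=C)[CH:1](O)[O:8]C`

Three bonds carry this fragmentation. C7-O8 forms, C3-C7 breaks and C1-O8 breaks, while C1-C3 rises to a double bond. In the reactant `[H]/N=[CH:7]\[C:3](=C)[CH:1](O)[O:8]C`, C3 bears a terminal methylene group, the imine carbon C7 and the carbon C1, which itself holds a hydroxyl group and the methoxy oxygen O8. The methoxy group therefore passes from C1 to C7, and the molecule parts into the allenol `C=[C:3]=[CH:1]O` and the imidate `[H]/N=[CH:7]\[O:8]C`. At the saddle point the reacting atoms C1, C3, C7 and O8 form a ring of four atoms.

What this case can show is limited and worth stating. The saddle point and the minima on both sides of it were optimised at B3LYP-D3(BJ)/def2-SVP in the gas phase; each of the other levels enters as a single point on those geometries. Two questions are then open. What does the dispersion term do to the barrier of this step? And what does the change to M06-2X/def2-TZVP do to it?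

A convention comes before any energy: the level is B3LYP-D3(BJ)/def2-SVP in the gas phase and the energies are given in electronic energy, unless something else is named; a barrier is counted from the minimum at the reactant end of the path.

The dispersion term is taken up at the start: at B3LYP-D3(BJ)/def2-SVP, in electronic energy, the D3(BJ) dispersion term moves the barrier, counted from the minimum at the reactant end of the path, by 0.4 kcal/mol, which counts as about the same. As for the other level, set against B3LYP-D3(BJ)/def2-SVP, M06-2X/def2-TZVP//B3LYP-D3(BJ)/def2-SVP raises the barrier, counted from the minimum at the reactant end of the path, by 8.1 kcal/mol, both in electronic energy in the gas phase.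

With the shifts stated, the barriers themselves can be set out: on the geometries optimised at B3LYP-D3(BJ)/def2-SVP, the saddle point's and those of the minima on both sides, the barrier in electronic energy above the minimum at the reactant end of the path in the gas phase comes to 72.2 kcal/mol at B3LYP-D3(BJ)/def2-SVP, 72.6 kcal/mol at B3LYP/def2-SVP and 80.3 kcal/mol at M06-2X/def2-TZVP.

How does the energy of the two fragments stand against that of the reactant? At the geometry's own level the calculation finds a reaction energy of 24.8 kcal/mol in electronic energy between the minima at the two ends of the path at B3LYP-D3(BJ)/def2-SVP in the gas phase. With the dispersion term left out, the result is a reaction energy of 22.6 kcal/mol in electronic energy between the minima at the two ends of the path at B3LYP/def2-SVP//B3LYP-D3(BJ)/def2-SVP in the gas phase. The remaining single points yield a reaction energy of 27.5 kcal/mol in electronic energy between the minima at the two ends of the path at M06-2X/def2-TZVP//B3LYP-D3(BJ)/def2-SVP in the gas phase.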